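`O[CH2:6]/[C:3](=[CH:8]\[OH:2])[NH2:4]`

Notes to self on this fragmentation. The ring in which the bonds change has five atoms at the saddle point: H2, O2, C8, C3 and C6. Going round it in the starting enol `O[CH2:6]/[C:3](=[CH:8]\[OH:2])[NH2:4]`: H2 sits on O2, O2 is bonded to C8, C8 is double-bonded to C3, and C3 carries both the amino nitrogen N4 and the hydroxymethyl carbon C6. The ring is completed by the contact between C6 and H2.

What has to happen, read straight off the structures: O2-H2 breaks, C6-C3 breaks, and C6-H2 forms. C6 leaves with its hydroxyl group and the hydrogen it picked up, which gives methanol, `CO`. What stays is `[O:2]=[CH:8][C-:3]=[NH2+:4]`. In that drawing C8-O2 rises to a double bond, C3-C8 drops to a single bond, and C3-N4 rises to a double bond, with a formal negative charge on C3 and a formal positive charge on N4. One bond forms and two break, all in the same step. Whole reaction for reference: `O[CH2:6]/[C:3](=[CH:8]\[OH:2])[NH2:4]>>[O:2]=[CH:8][C-:3]=[NH2+:4].O[CH3:6]`.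

Bookkeeping on the energies, to keep myself honest when I come back to this: barriers are counted from the minimum at the reactant end of the path; unless something else is named they are given in electronic energy, in the gas phase, at B3LYP-D3(BJ)/def2-SVP. The saddle point and the minima on both sides were optimised there; the other levels are single points on those same geometries.

Questions I want answered. How high is the climb for this step? What does the barrier do when the level is swapped and the geometries are kept? And what do the three other levels each do to it?

Shifts come ahead of the absolute values, one level after another. Starting with the same name minus its correction term, set against B3LYP-D3(BJ)/def2-SVP, B3LYP/def2-SVP//B3LYP-D3(BJ)/def2-SVP moves the barrier, counted from the minimum at the reactant end of the path, by 0.2 kcal/mol, which counts as about the same, both in electronic energy in the gas phase. Next level in line: set against B3LYP-D3(BJ)/def2-SVP, M06-2X/def2-TZVP//B3LYP-D3(BJ)/def2-SVP raises the barrier, counted from the minimum at the reactant end of the path, by 7.2 kcal/mol, both in electronic energy in the gas phase. And the third: set against B3LYP-D3(BJ)/def2-SVP, ωB97M-V/def2-TZVP//B3LYP-D3(BJ)/def2-SVP raises the barrier, counted from the minimum at the reactant end of the path, by 5.4 kcal/mol, both in electronic energy in the gas phase.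

Now the barriers themselves, same order of levels. For this saddle point, on the geometries optimised at B3LYP-D3(BJ)/def2-SVP, the saddle point's and those of the minima on both sides, the barrier in electronic energy above the minimum at the reactant end of the path in the gas phase comes to 70.2 kcal/mol at B3LYP-D3(BJ)/def2-SVP, 70.4 kcal/mol at B3LYP/def2-SVP, 77.4 kcal/mol at M06-2X/def2-TZVP and 75.6 kcal/mol at ωB97M-V/def2-TZVP.

The reaction energies get their own paragraph, again in that order. How do the two ends of the path compare? At the geometry's own level the calculation finds a reaction energy of 29.3 kcal/mol in electronic energy between the minima at the two ends of the path at B3LYP-D3(BJ)/def2-SVP in the gas phase. The single points then give a reaction energy of 28.1 kcal/mol in electronic energy between the minima at the two ends of the path at B3LYP/def2-SVP//B3LYP-D3(BJ)/def2-SVP in the gas phase. After that comes a reaction energy of 36.8 kcal/mol in electronic energy between the minima at the two ends of the path at M06-2X/def2-TZVP//B3LYP-D3(BJ)/def2-SVP in the gas phase. The remaining entry is a reaction energy of 33.6 kcal/mol in electronic energy between the minima at the two ends of the path at ωB97M-V/def2-TZVP//B3LYP-D3(BJ)/def2-SVP in the gas phase.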